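`C/[CH:5]=[C:7](/C)[CH:8]=[O:6]`

Both members carry the same four reacting atoms in a row: C5 is doubly bonded to C7, C7 is singly bonded to C8, and C8 is the aldehyde carbon doubly bonded to O6. In `C/[CH:5]=[C:7](/C)[CH:8]=[O:6]` C5 bears a methyl group and a hydrogen, and C7 bears a methyl group. In `C/[C:7]([CH:8]=[O:6])=[C:5](/C)N` the hydrogen on C5 is replaced by an amino group, and nothing else is altered. The reaction is `C/[CH:5]=[C:7](/C)[CH:8]=[O:6]>>C[CH:5]1[O:6][CH:8]=[C:7]1C` for the one and `C/[C:7]([CH:8]=[O:6])=[C:5](/C)N>>C[C:7]1=[CH:8][O:6][C:5]1(C)N` for the other. C5-O6 forms, and the reacting atoms make a ring of four atoms at the transition state. The product as drawn is a four-membered ring with one oxygen atom. The varied group thus sits directly on an atom that receives the new bond.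

The forecaster reasoned that the nitrogen lone pair would push electron density through C7 toward the carbonyl group. It reasoned that C5 would then take on positive character and O6 negative character, just at the two ends of the bond to be made. The forecaster argued that the amino group should stabilise a polar transition state directly, and that it should also support the ring carbon that comes to bear both nitrogen and oxygen. Against this, the forecaster thought that conjugation in the amino reactant would be partly given up on closure, which should limit the effect. On balance it expected the amino member to have the clearly lower barrier.

For the energies, barriers are counted from the minimum at the reactant end of the path; unless something else is named they are given in electronic energy, in the gas phase, at ωB97M-V/def2-TZVP//B3LYP-D3(BJ)/def2-SVP. On which member lies below: the blind forecast that the amino member would have the lower barrier holds: the barrier in electronic energy above the minimum at the reactant end of the path at ωB97M-V/def2-TZVP//B3LYP-D3(BJ)/def2-SVP in the gas phase for the amino member, 35.2 kcal/mol, is lower than that for the hydrogen member, 53.9 kcal/mol. From one member to the other, the barrier in electronic energy above the minimum at the reactant end of the path at ωB97M-V/def2-TZVP//B3LYP-D3(BJ)/def2-SVP in the gas phase of the amino member lies 18.7 kcal/mol below that of the hydrogen member. As for the size of that gap, the blind forecast of 5.0 kcal/mol for the gap by which the amino member would lie below the other, both barriers taken in electronic energy above the minimum at the reactant end of the path at ωB97M-V/def2-TZVP//B3LYP-D3(BJ)/def2-SVP in the gas phase, came out 13.7 kcal/mol too small.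

The bond to ask about at the saddle point is C5-O6, whose carbon end carries the varied group. In the optimised structures, C5-O6 at the transition state of the amino member, 2.08 Å, is longer than that bond at the transition state of the hydrogen member, 2.04 Å. For what comes next, the bond orders are of Wiberg's kind, in the IAO basis, at B3LYP-D3(BJ)/def2-SVP. By that count, the share of its change in bond order that C5-O6 has made at the transition state of the amino member, 37%, is smaller than that at the transition state of the hydrogen member, 50%. On the place along the path, the transition state of the hydrogen member is central, and the transition state of the amino member is early. At the far end of the step, the reaction energy in electronic energy between the minima at the two ends of the path at ωB97M-V/def2-TZVP//B3LYP-D3(BJ)/def2-SVP in the gas phase for the amino member, 23.9 kcal/mol, is higher than that for the hydrogen member, 20.8 kcal/mol. How does the progress of the new bond go with the barrier in this pair? In this pair the lower barrier in electronic energy above the minimum at the reactant end of the path at ωB97M-V/def2-TZVP//B3LYP-D3(BJ)/def2-SVP in the gas phase goes with the smaller share of its change in bond order that C5-O6 has made at the transition state.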